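`c1ccc([CH:7]=[N+:8]=[N-:4])cc1.C[C:2]1=[CH:3]C1`

Two bonds have to be made in this step, C7-C2 and N4-C3, and as drawn none is broken. The first partner is `c1ccc([CH:7]=[N+:8]=[N-:4])cc1`. Its carbon C7 bears a phenyl group and a hydrogen and is joined through the central nitrogen N8 to the terminal nitrogen N4. The second partner is `C[C:2]1=[CH:3]C1`, a ring of three carbons in which C2 bears a methyl group and C3 a hydrogen. The product `C[C@:2]12C[C@H:3]1[N:4]=[N:8][C@H:7]2c1ccccc1` has C7 attached to the methyl-bearing C2 and N4 attached to C3. C7-N8 drops to a single bond. C2-C3 drops to a single bond and remains as the edge shared by the old ring of three atoms and the new ring of five. In the product N4 and N8 are drawn with a double bond between them. At the saddle point the reacting atoms C7, N8, N4, C3 and C2 form a ring of five atoms.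

The structures say which atoms join; they carry no energy. How high is the barrier of this step? How far does the value differ when the energy is evaluated at another level? What is the share of the dispersion term in it? Before any value is quoted the convention must be fixed: energies are given in electronic energy at B3LYP-D3(BJ)/def2-SVP in the gas phase, unless something else is named, and a barrier is counted from the separated molecules. The saddle point and the minima on both sides were optimised at that level, and every other level is a single point on those geometries.

For the geometry's own level, the calculation finds a barrier in electronic energy above the separated molecules at B3LYP-D3(BJ)/def2-SVP in the gas phase that comes to 7.9 kcal/mol. Leaving out the dispersion correction yields a barrier in electronic energy above the separated molecules at B3LYP/def2-SVP//B3LYP-D3(BJ)/def2-SVP in the gas phase that comes to 16.8 kcal/mol. The next level gives a barrier in electronic energy above the separated molecules at PBE0-D3(BJ)/def2-SVP//B3LYP-D3(BJ)/def2-SVP in the gas phase that comes to 7.7 kcal/mol. Its partner in the other basis set has a barrier in electronic energy above the separated molecules at PBE0-D3(BJ)/def2-TZVP//B3LYP-D3(BJ)/def2-SVP in the gas phase that comes to 9.8 kcal/mol. Then comes a barrier in electronic energy above the separated molecules at ωB97X-D/def2-SVP//B3LYP-D3(BJ)/def2-SVP in the gas phase that comes to 10.8 kcal/mol. The series of barriers ends with a barrier in electronic energy above the separated molecules at ωB97X-D/def2-TZVP//B3LYP-D3(BJ)/def2-SVP in the gas phase that comes to 13.5 kcal/mol.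

The reaction energies are taken in the same sequence. The addition has a -52.1 kcal/mol reaction energy in electronic energy between the separate, relaxed molecules of the two sides at B3LYP-D3(BJ)/def2-SVP in the gas phase. The uncorrected level returns a -43.7 kcal/mol reaction energy in electronic energy between the separate, relaxed molecules of the two sides at B3LYP/def2-SVP//B3LYP-D3(BJ)/def2-SVP in the gas phase. The third entry is a -60.5 kcal/mol reaction energy in electronic energy between the separate, relaxed molecules of the two sides at PBE0-D3(BJ)/def2-SVP//B3LYP-D3(BJ)/def2-SVP in the gas phase, and beside it stands a -57.9 kcal/mol reaction energy in electronic energy between the separate, relaxed molecules of the two sides at PBE0-D3(BJ)/def2-TZVP//B3LYP-D3(BJ)/def2-SVP in the gas phase. The remaining two levels supply a -60.6 kcal/mol reaction energy in electronic energy between the separate, relaxed molecules of the two sides at ωB97X-D/def2-SVP//B3LYP-D3(BJ)/def2-SVP in the gas phase and a -56.5 kcal/mol reaction energy in electronic energy between the separate, relaxed molecules of the two sides at ωB97X-D/def2-TZVP//B3LYP-D3(BJ)/def2-SVP in the gas phase.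

Now the shifts of the barrier against the geometry's own level. As for the correction, at B3LYP-D3(BJ)/def2-SVP, in electronic energy, the D3(BJ) dispersion term lowers the barrier, counted from the separated molecules, by 8.9 kcal/mol. Set against B3LYP-D3(BJ)/def2-SVP, PBE0-D3(BJ)/def2-SVP//B3LYP-D3(BJ)/def2-SVP moves the barrier, counted from the separated molecules, by 0.2 kcal/mol, which counts as about the same, both in electronic energy in the gas phase. Set against B3LYP-D3(BJ)/def2-SVP, PBE0-D3(BJ)/def2-TZVP//B3LYP-D3(BJ)/def2-SVP raises the barrier, counted from the separated molecules, by 1.9 kcal/mol, both in electronic energy in the gas phase. Set against B3LYP-D3(BJ)/def2-SVP, ωB97X-D/def2-SVP//B3LYP-D3(BJ)/def2-SVP raises the barrier, counted from the separated molecules, by 2.9 kcal/mol, both in electronic energy in the gas phase. Set against B3LYP-D3(BJ)/def2-SVP, ωB97X-D/def2-TZVP//B3LYP-D3(BJ)/def2-SVP raises the barrier, counted from the separated molecules, by 5.6 kcal/mol, both in electronic energy in the gas phase.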